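`[CH2:5]=[N+:3]=[N-:6].C[Si](C)(C)C[C:8]#[CH:1]>>C[Si](C)(C)C[C:8]1=[CH:1][CH2:5][N:3]=[N:6]1`

`[CH2:5]=[N+:3]=[N-:6].COC[C:8]#[CH:1]>>COC[C:8]1=[CH:1][CH2:5][N:3]=[N:6]1`

Read from left to right, both reactions drawn here are of one class: each is a 1,3-dipolar cycloaddition of a diazo compound to an alkyne.

Both the (trimethylsilyl)methyl member and the methoxymethyl member start from the same diazo compound, diazomethane, in which the methylene carbon C5 is joined to the central nitrogen N3, which bears a formal positive charge, and N3 is joined to the terminal nitrogen N6, which bears a formal negative charge. The partner in each member is a terminal alkyne, with C1 carrying a hydrogen and triple-bonded to C8. Two bonds form, the same in both members: C5-C1 and N6-C8. As drawn, no bond breaks. C5-N3 drops to a single bond, and C1-C8 drops to a double bond. The group that is changed sits directly on C8, an atom that gains a bond. In the (trimethylsilyl)methyl member it is a methylene carrying a silicon atom with three methyl groups; in the methoxymethyl member it is a methylene carrying an oxygen atom with one methyl group. Each product is a five-membered ring of C8, C1, C5, N3 and N6, with double bonds between C1 and C8 and between N3 and N6, and the changed group remains on C8.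

All barriers here are electronic energies in the gas phase; for either member a barrier is the height above the separated molecules; the energies at both levels rest on the geometries optimised at B3LYP-D3(BJ)/def2-SVP; which barrier is the lower is said only for gaps over 1.0 kcal/mol.

At B3LYP-D3(BJ)/def2-SVP, the (trimethylsilyl)methyl member has a barrier of 13.5 kcal/mol and the methoxymethyl member one of 11.3 kcal/mol: the two lie 2.2 kcal/mol apart, and the methoxymethyl member has the lower barrier.

The (trimethylsilyl)methyl member comes to a barrier of 17.1 kcal/mol at ωB97M-V/def2-TZVP, the methoxymethyl member to one of 14.7 kcal/mol; the methoxymethyl member's is the lower by 2.4 kcal/mol.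

Between B3LYP-D3(BJ)/def2-SVP and ωB97M-V/def2-TZVP the two barriers move by +3.6 kcal/mol (the (trimethylsilyl)methyl member) and +3.4 kcal/mol (the methoxymethyl member): the gap (the methoxymethyl member's barrier less the (trimethylsilyl)methyl member's) goes from -2.2 kcal/mol to -2.4 kcal/mol and so moves by 0.2 kcal/mol.

Among 560 counted pairs that 484 reactions of the class form, barriers move by 3.5 kcal/mol in the median, gaps by 0.4 kcal/mol, each taken without its sign; in eight of ten pairs the gap moves by 1.0 kcal/mol at most; the order that is called at B3LYP-D3(BJ)/def2-SVP, in 403 pairs, stands at ωB97M-V/def2-TZVP in 370, is turned round in 6 and is too close to call in 27; this pair is one of those counted.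

For a further pair of this class, take the gap at B3LYP-D3(BJ)/def2-SVP as the estimate of the gap at ωB97M-V/def2-TZVP, usually to within 1.0 kcal/mol; the barriers themselves move at least twice as far: 3.5 kcal/mol in the median against 0.4 kcal/mol; the 1.0 kcal/mol comes from the spread of the gaps' moves and says nothing of the error of either level.

With 0.2 kcal/mol, the move of this pair's gap lies within the allowance of 1.0 kcal/mol; the pair's order holds: the methoxymethyl member has the lower barrier at B3LYP-D3(BJ)/def2-SVP and at ωB97M-V/def2-TZVP.

How often such an estimate holds was counted on some computed cases of the class; for further cases it may hold less often.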